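Look at `C[C:8]#[N+:5][S-:9].C[N:4]=[CH2:6]>>C[C:8]1=[N:5][S:9][N:4](C)[CH2:6]1`: you have a methyl group on C8, a methyl group on N4, and C6 is a methylene end with two hydrogens. As drawn, from left to right, this step is a 1,3-dipolar cycloaddition of a nitrile sulfide to an imine. This way round is one of two ways in which these two partners could add; calculation alone does not settle which way such partners take in an experiment. What do you have on the left, then? One partner is the nitrile sulfide, a chain of three atoms running C8, N5, S9, with a triple bond C8-N5, a formal plus charge on N5 and a formal minus charge on S9. The other partner is the imine, with a double bond C6-N4. And on the right? One neutral molecule, a five-membered ring of C8, N5, S9, N4 and C6. Which bonds are new? C8-C6 forms, joining the two carbons, and S9-N4 forms, joining sulfur to nitrogen. Which are gone? As drawn, no bond breaks completely; C8-N5 drops to a double bond, and C6-N4 drops to a single bond. By reaction energy is meant the difference between the separate, relaxed molecules of the two sides; the geometries come from B3LYP-D3(BJ)/def2-SVP and stay the same at both levels; electronic energies in the gas phase are used throughout. The reaction energy of this step is -29.4 kcal/mol at B3LYP-D3(BJ)/def2-SVP, -38.0 kcal/mol at ωB97M-V/def2-TZVP: the reaction energy shifts by -8.6 kcal/mol. Among the 69 steps counted for this class, the same change of level shifts the reaction energy by -5.4 kcal/mol in the median, by -6.8 kcal/mol to -4.4 kcal/mol in eight of ten; this step is not among those counted; it lies under that span. Given a further step of the class, take 5.4 kcal/mol off the value at B3LYP-D3(BJ)/def2-SVP, and the result estimates that step's reaction energy at ωB97M-V/def2-TZVP, with a margin of 1.4 kcal/mol, that span's farthest reach from its median; the margin is on the shift between the two levels alone, not on how accurate either level is. For this step the rule yields -29.4 kcal/mol less 5.4 kcal/mol, that is -34.8 kcal/mol, against -38.0 kcal/mol at ωB97M-V/def2-TZVP; the two values lie 3.2 kcal/mol apart, outside the margin.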